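`C[C:5](=O)[N:3](O)[C:8](N)=[O:2]`

Three groups sit on N3 as drawn: an acetyl group, whose carbonyl carbon is C5; a hydroxyl group; and a carbamoyl group, whose carbon C8 carries an amino group and the double-bonded oxygen O2: `C[C:5](=O)[N:3](O)[C:8](N)=[O:2]>>C[C:5](=O)[O:2]/[C:8](N)=[N:3]/O`. In this step a carbon-oxygen bond forms, a carbon-nitrogen bond breaks, a carbon-nitrogen single bond becomes a double bond and a carbon-oxygen double bond becomes a single bond; the steps of its class, steps that start from one molecule, taken from two public data sets and computed anew, all share this pattern of bonds between the same elements. In the steps of one class the same bonds change and the same ones share an atom; the members have at most 10 non-hydrogen atoms.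

The reactant is one open-chain molecule. N3 has three non-hydrogen neighbours and no hydrogen, and it links two carbonyl carbons, C5 and C8. Besides N3, C5 carries a methyl group and its own carbonyl oxygen. O2 is a terminal oxygen, bonded to C8 alone; along the chain it stands two bonds from N3 and three bonds from C5. In the step, C5-O2 forms and N3-C5 breaks, and the acetyl group ends up on O2. At the saddle point the reacting atoms N3, C5, O2 and C8 form a ring of four atoms. In the same step N3-C8 rises to a double bond and C8-O2 drops to a single bond. New in the product is the oxygen bridge between C5 and C8, and the hydroxyl group now stands on a doubly bonded nitrogen.

The two barriers told here count from the minimum at the reactant end of the path; in this class one molecule passes through the saddle point; all at B3LYP-D3(BJ)/def2-SVP in the gas phase, the geometries and harmonic frequencies too. To the electronic barrier is added the change in zero-point energy, the energy that a molecule's vibrations keep even at absolute zero. With zero-point energy the barrier of this step reads 33.4 kcal/mol, in electronic energy 34.6 kcal/mol: they differ by the correction, -1.2 kcal/mol. Over 111 counted steps of the class: a median correction of -2.5 kcal/mol, -2.8 kcal/mol to -1.6 kcal/mol for four in five; this step's correction lies over that range. For a further step of the class: its electronic barrier less 2.5 kcal/mol, margin 0.9 kcal/mol: enough in at least four of five counted steps. For this step the median correction gives 32.1 kcal/mol, the computed barrier 33.4 kcal/mol: a gap of 1.3 kcal/mol, outside the margin.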